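The two partners can be read directly from the drawing. The first, `[CH2:8]=[NH+:2][CH2-:6]`, is a chain of three atoms, C8, N2 and C6. N2 bears a hydrogen and a formal positive charge, C6 bears a formal negative charge, and both end carbons carry hydrogens alone. The second, `COC[CH:9]=[C:1](C)C`, is an alkene in which C1 bears two methyl groups, while C9 bears one hydrogen and a methoxymethyl group.

The change as drawn is `[CH2:8]=[NH+:2][CH2-:6].COC[CH:9]=[C:1](C)C>>COC[C@@H:9]1[CH2:8][NH:2][CH2:6][C:1]1(C)C`. C8-C9 forms and C6-C1 forms, closing a ring of five atoms: C1, C9, C8, N2 and C6. C8-N2 drops to a single bond, and C9-C1 drops to a single bond. The formal charges of the first partner are gone in the product, `COC[C@@H:9]1[CH2:8][NH:2][CH2:6][C:1]1(C)C`, where N2 keeps its hydrogen and C1 keeps both methyl groups.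

The fork here involves no choice of bonds. Both paths make the same two bonds and arrive at the same drawn product, and they are told apart by name alone, as endo and exo, with the methoxymethyl group as the reference group for those names.

The forecaster reasoned that the two methyl groups on C1 would not discriminate between the paths. It judged that the methoxymethyl group would be the one to do so. The forecaster expected the group to lie close to the hydrogen on N2 in the endo arrangement. The ether oxygen should then accept a stabilising contact from that hydrogen on the cationic nitrogen. The flexible methylene linker should let the oxygen reach it. The forecaster expected a cost from tucking the group in against the hydrogens on C8, and it judged that cost to be small. The forecaster expected that the endo path would have the lower barrier, and it guessed the size of the gap between the two.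

Here the level is ωB97M-V/def2-TZVP//B3LYP-D3(BJ)/def2-SVP in the gas phase, energies are told in electronic energy and a barrier is measured from the separated molecules, save where something else is named. The blind forecast that the endo path would have the lower barrier holds: the barrier in electronic energy above the separated molecules at ωB97M-V/def2-TZVP//B3LYP-D3(BJ)/def2-SVP in the gas phase on the exo path, 2.1 kcal/mol, is higher than that on the endo path, 0.9 kcal/mol. On the separation between the paths, the blind forecast of 2.0 kcal/mol for the gap by which the endo path would lie below the other, both barriers taken in electronic energy above the separated molecules at ωB97M-V/def2-TZVP//B3LYP-D3(BJ)/def2-SVP in the gas phase, came out 0.8 kcal/mol too large, which counts as a hit.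

How do the two paths stand when placed against each other? The barrier in electronic energy above the separated molecules at ωB97M-V/def2-TZVP//B3LYP-D3(BJ)/def2-SVP in the gas phase of the exo path lies 1.2 kcal/mol above that of the endo path. The endo path is favoured over the exo path, of the paths computed.

What remains is the course of each path up to its transition state. By bond order is meant the Wiberg bond order in the IAO basis, at B3LYP-D3(BJ)/def2-SVP. The position along the path comes up for discussion at this point: the transition state is early in both paths. How far has each new bond come within a single structure? For the pair of forming bonds on the endo path, at the endo transition state, C6-C1 and C8-C9 are about equally far along. Turning to the exo path, at the exo transition state, C6-C1 and C8-C9 are about equally far along. Across the two structures, the two paths are about the same in the mean share of their change in bond order that the two forming bonds have made, the share of its change in bond order that C8-C9 has made, the share of its change in bond order that C6-C1 has made and the synchronicity, all at the transition state.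

The product end of the two paths is the next point of comparison, and there the reaction energy in electronic energy between the separate, relaxed molecules of the two sides at ωB97M-V/def2-TZVP//B3LYP-D3(BJ)/def2-SVP in the gas phase on the endo path, -72.2 kcal/mol, and that on the exo path, -72.7 kcal/mol, are about the same. The functional used for the geometries offers a second view of the same two structures, and with it the barrier in electronic energy above the separated molecules at B3LYP-D3(BJ)/def2-SVP in the gas phase on the endo path, -3.1 kcal/mol, is lower than that on the exo path, -0.5 kcal/mol.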